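Groups on the reacting atoms, read off `CC(=O)[C:2](C)=[N+:1]=[N-:6].FC(F)(F)[C:3]#[CH:5]>>CC(=O)[C@:2]1(C)[N:1]=[N:6][CH:5]=[C:3]1C(F)(F)F`: C2 carries a methyl group and an acetyl group and is double-bonded to N1, while C3 carries the trifluoromethyl group and is triple-bonded to C5, which carries the one hydrogen of the alkyne. As drawn, from left to right, this step is a 1,3-dipolar cycloaddition of a diazo compound to an alkyne. The diazo compound is a chain of C2, N1 and N6, with a formal plus charge on N1 and a formal minus charge on the end atom N6. In the alkyne, C5 is the terminal carbon and C3 the inner one. Two bonds form: C2-C3 joins the diazo carbon to the inner alkyne carbon, and N6-C5 joins the end nitrogen to the terminal alkyne carbon. C2-N1 drops to a single bond. C3-C5, the triple bond of the alkyne, is a double bond in the product. The product carries no formal charges, and its ring has five atoms. C2 now has four different neighbours, a stereocentre drawn in one configuration. One level serves throughout, B3LYP-D3(BJ)/def2-SVP, and the energies are electronic; the structures are the gas-phase ones throughout, and a solvent model is laid on them in single-point calculations; every barrier is taken from the separated molecules. This step's barrier stands at 9.0 kcal/mol in the gas phase and at 10.0 kcal/mol in a conductor-like polarizable continuum model of toluene, a shift of +1.0 kcal/mol with the change of medium. In the class as counted, 739 steps, the barrier shifts by a median of +1.0 kcal/mol, in eight of ten steps by +0.1 kcal/mol to +1.7 kcal/mol; this step, itself counted, lies within that span. As for a further step of this class, the barrier in the conductor-like model of toluene is estimated as the one in the gas phase plus 1.0 kcal/mol, plus or minus 0.9 kcal/mol, the span's greatest distance from the median; the margin speaks of the shift alone and leaves open whether the continuum model is right; more than half of the median shift is margin here (0.9 kcal/mol of 1.0 kcal/mol): the direction carries to a further step, the size much less so. For the step at hand, 9.0 kcal/mol plus 1.0 kcal/mol gives 10.0 kcal/mol, the very value computed in the conductor-like model of toluene, to the tenth; without the 1.0 kcal/mol of the rule the gap is 1.0 kcal/mol.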